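Let me set the problem up. The forecaster could see the drawn structures, the list of bonds that change, and the level and medium asked for. It could see no energy, no length and no bond order from the calculation. I start from the same place.

The reactant is `C[C:4](=O)[C:8](C)=[C:5](N)[NH2:3]`. C4 is a carbonyl carbon with a methyl group. C4 is bonded to C8, and C8 carries its own methyl group. C8 is double-bonded to C5. C5 bears two amino groups, and one of them is N3. The products are `C[C:4](=O)[NH2:3]` and `C[C:8]#[C:5]N`. What has to happen? C4-N3 forms. C4-C8 breaks. C5-N3 breaks. The molecule falls into two fragments. The reacting atoms C4, C8, C5 and N3 close a ring of four atoms at the transition state.

Now the forecast. The forecaster pictured a fragmentation in a single event around that ring. The forecaster reasoned that such a process is orbitally disfavoured, so it expected the barrier to lie above those of ordinary pericyclic shifts. The forecaster judged the exchange of bonds to cost energy overall. The transition state should therefore look like the products, in the forecaster's view. It expected both breaking bonds to be stretched by then, and it guessed that C4-C8 would be the longer of the two. I commit to checking these items one at a time.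

Geometry comes first. I take C4-C8. The optimised reactant has a C4-C8 distance of 1.47 Å at the reactant end of the path, and the saddle point has a C4-C8 distance of 1.65 Å at the transition state. On this bond, the forecast of 2.05 Å for C4-C8 is 0.40 Å longer than the calculated value.

Next is C5-N3. It starts with a C5-N3 distance of 1.38 Å at the reactant end of the path, and at the top of the path I find a C5-N3 distance of 2.17 Å at the transition state. The forecast of 1.95 Å for C5-N3 is 0.22 Å shorter than the calculated value. The guess that C4-C8 would be the longer of the two breaking bonds does not hold.

The new bond closes the ring. The computed structure shows a C4-N3 distance of 1.55 Å, against a C4-N3 distance of 1.38 Å at the product end of the path.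

Which motion carries the system over the top? The saddle point has a single imaginary frequency of 383i cm-1. In that mode, C5-N3 makes up 84% of the stretching of the three forming and breaking bonds in the imaginary mode, while C4-C8 makes up 12% of the stretching of the three forming and breaking bonds in the imaginary mode.

Now I want to know how far each bond has come. One convention before that: by bond order is meant the Wiberg bond order in the IAO basis, by charge the IAO charge, at B3LYP-D3(BJ)/def2-SVP. For the breaking carbon-nitrogen bond, C5-N3 has covered 78% of the way to its product bond order at the transition state. For the breaking carbon-carbon bond, C4-C8 has covered 37% of the way to its product bond order. For the forming bond, C4-N3 has covered 70% of the way to its product bond order. Side by side, the bond order of C5-N3 at the transition state, 0.26, is smaller than that of C4-C8, 0.72. The bond between the two alkyne carbons appears as C5-C8 with a bond order of 1.95 at the transition state. Over the whole ring, on average the three forming and breaking bonds stand at 62% of their change in bond order. As to where the saddle point sits on the path, the blind forecast that the transition state would be late holds: this is a late transition state.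

Energy is the remaining question. I fix the terms once: what follows is electronic energy at ωB97M-V/def2-TZVP on geometries from B3LYP-D3(BJ)/def2-SVP in the gas phase wherever nothing else is named, with each barrier counted from the minimum at the reactant end of the path. Between the two ends, the calculation returns a reaction energy in electronic energy between the minima at the two ends of the path at ωB97M-V/def2-TZVP//B3LYP-D3(BJ)/def2-SVP in the gas phase that comes to 30.2 kcal/mol. The climb to the four-atom ring comes out as a barrier of 76.2 kcal/mol in electronic energy above the minimum at the reactant end of the path at ωB97M-V/def2-TZVP//B3LYP-D3(BJ)/def2-SVP in the gas phase. For that height, the blind forecast of 68.0 kcal/mol for the barrier in electronic energy above the minimum at the reactant end of the path at ωB97M-V/def2-TZVP//B3LYP-D3(BJ)/def2-SVP in the gas phase lies 8.2 kcal/mol under the calculated value.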